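The forecaster thought first of a small nitrogen ring that would open. The starting material is `CC#C[C@H:2]1[CH2:1][NH:5]1`, a three-membered ring made of C1, C2 and N5, with a propynyl group and the hydrogen H2 on C2. The drawn product is `C[C+]=C=[C-:2][NH:5][CH3:1]`, an open chain in which C1 has become a methyl group on N5. With labels the whole change is `CC#C[C@@H:2]1[NH:5][CH2:1]1>>C[C+]=C=[C-:2][NH:5][CH3:1]`. Read off the drawings, C2-C1 breaks, C2-H2 breaks and C1-H2 forms, so H2 moves from one ring carbon to its neighbour while the link between these two carbons goes. As drawn, the product carries a formal negative charge on C2 and a formal positive charge on the carbon next to the methyl end of the chain.

The forecaster reasoned that a product with separated charges would lie high above the neutral ring in the gas phase. It reasoned that the propynyl group and the lone pair on nitrogen could spread the negative charge on C2, but that nothing would help the positive end in the same way; this was a mistake, since that lone pair is a donor and spreads the positive charge, not the negative one. From a high-lying product the forecaster concluded that the transition state should look like that product, which to the forecaster meant a late saddle point. The ring bond between the two carbons was expected to be stretched beyond a normal single bond when the hydrogen bridges them. The old bond from C2 to H2 was expected to stand at a length typical of a hydrogen in mid-transfer. For the energy, the forecaster argued that opening the small ring would give something back, but that moving a hydrogen to a saturated carbon while charges separate should be costly. The forecaster concluded that the barrier would be high.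

Now to the calculation, starting with the geometry. In the ring, the optimised structure has a C2-H2 distance of 1.10 Å at the reactant end of the path and a C2-C1 distance of 1.50 Å. At the saddle point H2 sits between the two carbons, and the bond it is leaving shows a C2-H2 distance of 1.39 Å at the transition state. For this bond, the forecast of 1.35 Å for C2-H2 is 0.04 Å shorter than the calculated value and counts as a hit. The other side of the bridge comes out with a C1-H2 distance of 1.27 Å, and this bond ends with a C1-H2 distance of 1.10 Å at the product end of the path. The ring bond that opens is found with a C2-C1 distance of 1.88 Å at the transition state. The forecast of 2.10 Å for C2-C1 is 0.22 Å longer than the calculated value.

The motion across the saddle point is described by a single imaginary frequency of 1054i cm-1. Within that motion, of the stretching of the three forming and breaking bonds in the imaginary mode, C2-H2 makes up 57%, and of the stretching of the three forming and breaking bonds in the imaginary mode, C1-H2 makes up 42%. For the carbon-carbon link, of the stretching of the three forming and breaking bonds in the imaginary mode, C2-C1 makes up 2%.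

The next question is how far each bond has come when the top is reached. A word on terms: by bond order is meant the Wiberg bond order in the IAO basis, by charge the IAO charge, at B3LYP-D3(BJ)/def2-SVP. The computed structure carries a bond order of 0.39 for C2-H2 at the transition state and a bond order of 0.51 for C1-H2. For the two bonds to hydrogen, at the transition state, C2-H2 and C1-H2 are about equally far along. The opening ring bond keeps a bond order of 0.45 for C2-C1 at the transition state, and the bond to nitrogen shows a bond order of 1.03 for C2-N5. Over the whole set, on average the three forming and breaking bonds stand at 55% of their change in bond order. As to the course of the path, the path runs in one stage. On where the saddle point lies along it: the blind forecast that the transition state would be late does not hold: the saddle point is central.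

What remains is the energy. The convention comes before the values: energies are given in electronic energy at ωB97M-V/def2-TZVP//B3LYP-D3(BJ)/def2-SVP in the gas phase, unless something else is named, and a barrier is counted from the minimum at the reactant end of the path. From ring to open chain the calculation finds a 16.4 kcal/mol reaction energy in electronic energy between the minima at the two ends of the path at ωB97M-V/def2-TZVP//B3LYP-D3(BJ)/def2-SVP in the gas phase. The climb was evaluated with three functionals on one set of structures. One of them yields a 73.1 kcal/mol barrier in electronic energy above the minimum at the reactant end of the path at B3LYP-D3(BJ)/def2-SVP in the gas phase. Another yields a 75.9 kcal/mol barrier in electronic energy above the minimum at the reactant end of the path at M06-2X/def2-TZVP//B3LYP-D3(BJ)/def2-SVP in the gas phase. The third, the reference used throughout, comes to a 73.7 kcal/mol barrier in electronic energy above the minimum at the reactant end of the path at ωB97M-V/def2-TZVP//B3LYP-D3(BJ)/def2-SVP in the gas phase. Against that value, the blind forecast of 62.0 kcal/mol for the barrier in electronic energy above the minimum at the reactant end of the path at ωB97M-V/def2-TZVP//B3LYP-D3(BJ)/def2-SVP in the gas phase lies 11.7 kcal/mol under the calculated value.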